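Which bonds change in `CCC(=O)[C:4]#[N+:3][S-:5].C1C[C:2](=[O:9])CCO1>>CCC(=O)[C:4]1=[N:3][S:5][O:9][C:2]12CCOCC2`, and what should I allow for on its barrier?

Two bonds have to be made, C4-C2 and S5-O9. C2-O9 drops to a single bond, and C4-N3, drawn as a triple bond on the left, is drawn as a double bond on the right. As drawn, from left to right, this step is a 1,3-dipolar cycloaddition of a nitrile sulfide to a carbonyl group. This way round is one of two ways in which these two partners could add; calculation alone does not settle which way such partners take in an experiment.

Take the nitrile sulfide `CCC(=O)[C:4]#[N+:3][S-:5]` now: N3 stands between C4 and S5, with the formal positive charge on N3 and the formal negative charge on S5. C4 also bears a carbonyl group that carries an ethyl group. The other partner, `[O:9]=[C:2]1CCOCC1`, is a six-membered ring with one ring oxygen, and C2, the carbon of its ketone group, stands opposite that ring oxygen. What is new in the product `CCC(=O)[C:4]1=[N:3][S:5][O:9][C:2]12CCOCC2` is a five-membered ring of C4, N3, S5, O9 and C2, and both formal charges are gone. C2 now bears O9, C4 and its two ring carbons and is the spiro atom of the two rings; S5 links N3 to O9.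

Both barriers are electronic energies in the gas phase, counted from the separated molecules, on geometries from B3LYP-D3(BJ)/def2-SVP. 14.7 kcal/mol at B3LYP-D3(BJ)/def2-SVP, 17.9 kcal/mol at B3LYP-D3(BJ)/def2-TZVP: this step's barrier moves by +3.2 kcal/mol between the two. In its class the 52 steps computed alike have a median move of +3.3 kcal/mol; the middle eight tenths reach from +2.4 kcal/mol to +4.2 kcal/mol: this step lies inside that span. Take what B3LYP-D3(BJ)/def2-SVP gives for the barrier of a next step computed alike, add the class's median, and the result estimates the B3LYP-D3(BJ)/def2-TZVP barrier within an allowance of 0.9 kcal/mol: no fewer than eight of ten counted steps lay within the allowance. Left as it stands, this step's 14.7 kcal/mol at B3LYP-D3(BJ)/def2-SVP lies 3.2 kcal/mol from its barrier at B3LYP-D3(BJ)/def2-TZVP; the class's median added gives a sum of 18.0 kcal/mol, 0.1 kcal/mol away: within the allowance. The 52 steps counted do not include this step.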